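In the reaction `COC(=O)[C:8]1=[C:6](c2ccc(C#N)cc2)[CH2:5][S:7](=O)(=O)[CH2:4]1>>COC(=O)[C:8]([C:6](c1ccc(C#N)cc1)=[CH2:5])=[CH2:4].O=[S:7]=O`, the ring carbon C8 bears a methoxycarbonyl group and its doubly bonded neighbour C6 bears a phenyl ring with a cyano group in the para position. Each of these two carbons has a methylene neighbour: C4 is attached to C8, and C5 to C6. Each methylene carbon carries two hydrogen atoms and no substituent. Both are bonded to the sulfur atom S7, which carries two oxygen atoms through double bonds. The reactant is a five-membered ring of one sulfur and four carbon atoms. One molecule gives two. C4-S7 and C5-S7 break in the same step, which opens the ring and releases S7 with its two oxygen atoms as sulfur dioxide. On the carbon chain left behind, C6-C8 drops to a single bond, while C5-C6 rises to a double bond and C8-C4 rises to a double bond. Each of these three changes runs between atoms that were already neighbours in the ring, and no bond forms between atoms that were apart. The organic product is an open-chain diene with methylene ends at C4 and C5. A card (the numbers of one class's reactions, counted together) of this reaction's class rests on 32 reactions that we have computed ourselves; each is, as drawn, a cheletropic loss of sulfur dioxide from a 3-sulfolene to a diene; without exception they start from a 3,4-disubstituted 3-sulfolene with a methoxy, methoxycarbonyl, phenyl or trifluoromethyl group on a double-bond carbon of the ring; in all they have 14 to 20 non-hydrogen atoms. Among the card's reactions the group on the other double-bond carbon changes. Measured from the minimum at the reactant end of the path, every barrier here is an electronic energy at ωB97M-V/def2-TZVP//B3LYP-D3(BJ)/def2-SVP in the gas phase. The card's barriers have a median of 33.7 kcal/mol; eight of ten lie between 33.2 kcal/mol and 35.6 kcal/mol. Estimating each member by the median of all the others gives a mean absolute error of 1.3 kcal/mol, and 81% of the members come out within two kcal/mol. For this reaction, left out of the count, the card says 33.7 kcal/mol. Calculated, this reaction's barrier is 33.2 kcal/mol. Of the card's barriers eight in ten fill a range, and this one lies at its lower edge, within 0.1 kcal/mol of that end. The estimate missed by 0.5 kcal/mol, too high; that is smaller than the card's mean error of 1.3 kcal/mol. The card tells the two breaking bonds by their length: in each of its reactions the shorter one and the longer one; at the saddle point, the shorter breaking bond (C4-S7 here) spans 2.09 Å to 2.30 Å over the card's middle eight tenths, is estimated at 2.22 Å and calculated at 2.28 Å; the longer breaking bond (C5-S7 here) spans 2.35 Å to 2.45 Å over the card's middle eight tenths, is estimated at 2.41 Å and calculated at 2.38 Å.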